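Which bonds have to be made and broken in `CC(C)(C)/[C:5]([CH+][CH:1]=[CH2:9])=[CH:4]\C>>CC(C)(C)[C:5]1=C[CH+:1][CH2:9][C@@H:4]1C`?

The step drawn here, read from left to right, is a 4 pi electrocyclic ring closure of a pentadienyl cation.

Which bonds change, then? C9-C4 forms, and it is the one new bond between atoms that were apart in the reactant. C9-C1 drops to a single bond. C5-C4 drops to a single bond. Nothing breaks: every atom keeps all the neighbours it has in the open chain.

What is the open cation `[CH2:9]=[CH:1][CH+]/[C:5](=[CH:4]/C)C(C)(C)C`? It is a chain of five carbons, running from C9 through C1, an unlabelled carbon and C5 to C4. The unlabelled carbon stands in the middle of the chain and bears the formal positive charge and one hydrogen. A double bond joins C9 to C1 on one side of it, and a double bond joins C5 to C4 on the other.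

What sits at the reacting atoms? C9 is a methylene end with two hydrogens. C4, the other end, bears one hydrogen and a methyl group. C1 bears one hydrogen. C5 bears a tert-butyl group and no hydrogen. Across C5-C4 the structure is drawn with the methyl group on the same side as the tert-butyl group.

What is new in the product `C[C@H:4]1[CH2:9][CH+:1]C=[C:5]1C(C)(C)C`? It has a five-membered ring of carbons. C4 is now a ring stereocentre that keeps its hydrogen and its methyl group, and C9 is a ring methylene. The formal positive charge is drawn on C1, and the drawn double bond runs from C5 to the unlabelled ring carbon.

Geometries from B3LYP-D3(BJ)/def2-SVP; on them electronic energies in the gas phase, barriers from the reactant at its lowest located minimum.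

Between B3LYP/def2-SVP and B3LYP-D3(BJ)/def2-SVP this step's barrier moves by -2.0 kcal/mol: from 7.9 kcal/mol to 5.9 kcal/mol.

That move has a median of -1.3 kcal/mol in its class (188 steps computed alike) and runs from -2.4 kcal/mol to -0.2 kcal/mol in eight of ten: this step lies inside that span.

For a next step of this class computed alike: add the class's median to the barrier at B3LYP/def2-SVP and allow for 1.1 kcal/mol: in eight of ten or more of these steps the sum lay that near the barrier at B3LYP-D3(BJ)/def2-SVP.

For this step the sum is 6.6 kcal/mol and the barrier at B3LYP-D3(BJ)/def2-SVP 5.9 kcal/mol: 0.7 kcal/mol apart, within the allowance; with nothing added the two barriers lie 2.0 kcal/mol apart; this step is itself among the 188 steps counted.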